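`F[C:5]1=[CH:4][C@H:8]2O[C@@H:7]1[CH:9]=[CH:3]2`

Two carbon-carbon bonds have to break in this step, C8-C4 and C7-C5, and no new link between atoms is made. The reaction of the fluoro member, `F[C:5]1=[CH:4][C@H:8]2O[C@@H:7]1[CH:9]=[CH:3]2>>F[C:5]#[CH:4].o1[cH:8][cH:3][cH:9][cH:7]1`, takes a bicyclic reactant apart into two molecules. C7 and C8 are the bridgehead carbons, joined through the oxygen and through the bridge of C9 and C3, and all four of these carbons stay together in the furan `c1ccoc1`. C4 and C5, the other bridge, leave as the alkyne `[CH:4]#[C:5]F`; C5-C4 is drawn as a double bond in the reactant and as a triple bond in the alkyne.

The pair differs at one position. In the second member the fluorine on C5 is exchanged for an acetyl(methyl)amino group, giving the reactant `CC(=O)N(C)[C:5]1=[CH:4][C@@H:8]2[CH:3]=[CH:9][C@H:7]1O2` and the alkyne `[CH:4]#[C:5]N(C)C(C)=O`, while the same furan leaves in both members. The group therefore sits directly on a reacting atom: C7-C5 breaks at C5. C4, which carries a hydrogen, is the neighbour of C5 and the end of the other breaking bond. What does this exchange do to the barrier? At the transition state, what has happened at C7-C5, the bond on the substituted carbon, and what at C8-C4, the bond one atom away from it? And where does each member end?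

Energies are given in electronic energy at ωB97M-V/def2-TZVP//B3LYP-D3(BJ)/def2-SVP in the gas phase, unless something else is named, and a barrier is counted from the reactant at its lowest located minimum. Across the pair, going from the fluoro member to the acetyl(methyl)amino member lowers the barrier in electronic energy above the reactant at its lowest located minimum at ωB97M-V/def2-TZVP//B3LYP-D3(BJ)/def2-SVP in the gas phase by 5.6 kcal/mol, from 50.0 kcal/mol to 44.4 kcal/mol. Beside this stands a second pair of barriers from the calculation: the barrier in electronic energy above the reactant at its lowest located minimum at B3LYP-D3(BJ)/def2-SVP in the gas phase for the acetyl(methyl)amino member, 37.6 kcal/mol, is lower than that for the fluoro member, 43.5 kcal/mol.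

Now the two transition states, bond by bond. By bond order is meant the Wiberg bond order in the IAO basis, at B3LYP-D3(BJ)/def2-SVP. The substituted carbon brings up C7-C5. How long is this bond in each structure? The optimised geometries show that C7-C5 at the transition state of the acetyl(methyl)amino member, 2.38 Å, is longer than that bond at the transition state of the fluoro member, 2.00 Å. How much of its change in bond order has it made at that point? Here the share of its change in bond order that C7-C5 has made at the transition state of the fluoro member, 55%, is smaller than that at the transition state of the acetyl(methyl)amino member, 69%.

Then the neighbouring bond, C8-C4, ending at the carbon that bears the hydrogen. The optimised geometries give the same kind of answer for its length: C8-C4 at the transition state of the acetyl(methyl)amino member, 2.02 Å, is shorter than that bond at the transition state of the fluoro member, 2.42 Å. In bond order, the share of its change in bond order that C8-C4 has made at the transition state of the fluoro member, 70%, is larger than that at the transition state of the acetyl(methyl)amino member, 53%.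

Within each structure, the two breaking bonds can also be set against each other. For the fluoro member, C8-C4 at the transition state of the fluoro member, 2.42 Å, is longer than C7-C5, 2.00 Å, and C8-C4 is further along than C7-C5 at the transition state of the fluoro member. For the other member, C8-C4 at the transition state of the acetyl(methyl)amino member, 2.02 Å, is shorter than C7-C5, 2.38 Å. On the position of the saddle point along the path, the transition state is late in both members.

The step ends at the separated furan and alkyne, and the two alkynes are the only products in which the members differ. As computed, the reaction energy in electronic energy between the separate, relaxed molecules of the two sides at ωB97M-V/def2-TZVP//B3LYP-D3(BJ)/def2-SVP in the gas phase for the acetyl(methyl)amino member, 17.1 kcal/mol, is lower than that for the fluoro member, 26.9 kcal/mol.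

And the C7-C5 distance at the transition state: does it go along with the barrier in this pair?

In this pair the lower barrier in electronic energy above the reactant at its lowest located minimum at ωB97M-V/def2-TZVP//B3LYP-D3(BJ)/def2-SVP in the gas phase goes with the longer C7-C5 distance at the transition state.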